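The ring of atoms in which the bonds change is the place to begin, and the reaction as drawn shows it: `C[Si](C)(C)C[C:3]([CH:5]=[CH2:7])=[CH2:8].N#C[C:4]#[CH:9]>>C[Si](C)(C)C[C:3]1=[CH:5][CH2:7][C:4](C#N)=[CH:9][CH2:8]1`. The step drawn here, read from left to right, is a Diels-Alder reaction with an alkyne as the dienophile. At the transition state the reacting atoms form a ring of six atoms: C3, C5, C7, C4, C9 and C8. Two bonds form, C7-C4 and C8-C9. C5-C3 rises to a double bond, while C7-C5 and C3-C8 each drop to a single bond. C4-C9 is drawn triple in the alkyne and double in the product. The cyano group stays on C4, and the trimethylsilylmethyl group stays on C3.

What has to be known before a barrier for this step means anything? How high does the saddle point stand? From which starting point is that height counted? Does the figure stay put when the level of theory is changed on the same structures?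

A convention has to come before any number. Here the level is ωB97M-V/def2-TZVP//B3LYP-D3(BJ)/def2-SVP in the gas phase, energies are told in electronic energy and a barrier is measured from the separated molecules, save where something else is named. The saddle point of this step then carries an 18.1 kcal/mol barrier at ωB97M-V/def2-TZVP//B3LYP-D3(BJ)/def2-SVP in the gas phase, in electronic energy, above the separated molecules.

A sceptic asks next about the zero. The reactant end of the path is a complex of the two molecules, a minimum of its own. From there, the same saddle point carries an 18.7 kcal/mol barrier at ωB97M-V/def2-TZVP//B3LYP-D3(BJ)/def2-SVP in the gas phase, in electronic energy, above the complex of the two partners.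

How far apart do the two zeros lie at the level that made the geometries? Counted from the complex of the two partners the barrier in electronic energy at B3LYP-D3(BJ)/def2-SVP in the gas phase is 1.8 kcal/mol higher than counted from the separated molecules. Keep basis-set superposition in mind: with a double-zeta basis, partners that sit close use each other's basis functions, so the complex and the saddle point both come out a few kcal/mol too low relative to the separated molecules.

Now the level of theory, with the structures held fixed. What does each method give for one and the same saddle point? Level after level on the same structures (the saddle point and the minima on both sides, from B3LYP-D3(BJ)/def2-SVP), the barrier in electronic energy above the separated molecules in the gas phase reads 10.7 kcal/mol at B3LYP-D3(BJ)/def2-SVP, 9.0 kcal/mol at PBE0-D3(BJ)/def2-SVP, 10.9 kcal/mol at PBE0-D3(BJ)/def2-TZVP, 15.2 kcal/mol at ωB97X-D/def2-SVP and 18.1 kcal/mol at ωB97M-V/def2-TZVP.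

Each of those figures needs a reference, and the reference here is the level that made the geometry. What is each shift against it? Going from B3LYP-D3(BJ)/def2-SVP to PBE0-D3(BJ)/def2-SVP//B3LYP-D3(BJ)/def2-SVP, in electronic energy in the gas phase, lowers the barrier, counted from the separated molecules, by 1.7 kcal/mol. Next, going from B3LYP-D3(BJ)/def2-SVP to PBE0-D3(BJ)/def2-TZVP//B3LYP-D3(BJ)/def2-SVP, in electronic energy in the gas phase, moves the barrier, counted from the separated molecules, by 0.2 kcal/mol: the two values count as about the same. Finally, going from B3LYP-D3(BJ)/def2-SVP to ωB97X-D/def2-SVP//B3LYP-D3(BJ)/def2-SVP, in electronic energy in the gas phase, raises the barrier, counted from the separated molecules, by 4.5 kcal/mol.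

Where does the step lead once the saddle point is passed? The step carries a -67.5 kcal/mol reaction energy at B3LYP-D3(BJ)/def2-SVP in the gas phase, in electronic energy, between the minima at the two ends of the path. The path ends with a -68.6 kcal/mol reaction energy at ωB97M-V/def2-TZVP//B3LYP-D3(BJ)/def2-SVP in the gas phase, in electronic energy, between the minima at the two ends of the path.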